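What does "the barrier" of this step really mean, when I keep meeting different numbers for one and the same saddle point?

Let us start with the bonds in the reaction as drawn, `[CH2:8]=[N+:2]=[N-:1].Fc1cc(F)cc([C:3]#[CH:4])c1>>Fc1cc(F)cc([C:3]2=[CH:4][N:1]=[N:2][CH2:8]2)c1`. C8-C3 and N1-C4 are new bonds: C8 of the diazo compound joins C3 of the alkyne, and N1 joins C4. C8-N2 drops to a single bond, and C3-C4 goes from a triple to a double bond. Read around the product and you pass C3, C4, N1, N2 and C8, a ring of five atoms that carries the benzene ring with its two fluorine atoms on C3. As drawn, from left to right, this step is a 1,3-dipolar cycloaddition of a diazo compound to an alkyne.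

So how high is the saddle point between these two ends, and what happens to that height when we change the kind of energy, the level of theory or the medium?

Let us fix a reference. Energies are given in electronic energy at ωB97M-V/def2-TZVP//B3LYP-D3(BJ)/def2-SVP in the gas phase, unless something else is named, and a barrier is counted from the separated molecules. The step then has a 16.8 kcal/mol barrier in electronic energy above the separated molecules at ωB97M-V/def2-TZVP//B3LYP-D3(BJ)/def2-SVP in the gas phase. Call that the bare figure; the other kinds of energy start from it.

Zero-point energy is the vibrational energy that a molecule keeps even in its lowest vibrational state. Once it is included, the step shows an 18.2 kcal/mol barrier in electronic energy with zero-point energy above the separated molecules at ωB97M-V/def2-TZVP//B3LYP-D3(BJ)/def2-SVP in the gas phase. Enthalpy brings a 17.5 kcal/mol barrier in enthalpy above the separated molecules at ωB97M-V/def2-TZVP//B3LYP-D3(BJ)/def2-SVP in the gas phase. Moving on to free energy, we reach a 28.4 kcal/mol barrier in free energy (harmonic, 1 atm) above the separated molecules at ωB97M-V/def2-TZVP//B3LYP-D3(BJ)/def2-SVP in the gas phase. With the treatment of the low modes changed, the calculation arrives at a 29.4 kcal/mol barrier in free energy (low modes after Grimme, 1 atm) above the separated molecules at ωB97M-V/def2-TZVP//B3LYP-D3(BJ)/def2-SVP in the gas phase. The standard state is the last choice among the kinds of energy. Taken with the harmonic modes, it brings a 26.5 kcal/mol barrier in free energy (harmonic, 1 M) above the separated molecules at ωB97M-V/def2-TZVP//B3LYP-D3(BJ)/def2-SVP in the gas phase. Taken with the low-mode treatment, it brings a 27.5 kcal/mol barrier in free energy (low modes after Grimme, 1 M) above the separated molecules at ωB97M-V/def2-TZVP//B3LYP-D3(BJ)/def2-SVP in the gas phase.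

Now hold the geometries fixed and change only the level of theory. The barrier in electronic energy above the separated molecules in the gas phase, always with the saddle point and the minima on both sides as optimised at B3LYP-D3(BJ)/def2-SVP, comes to 14.0 kcal/mol at B3LYP-D3(BJ)/def2-SVP, 12.3 kcal/mol at B3LYP-D3(BJ)/6-31G(d), 16.5 kcal/mol at M06-2X/6-311+G(d,p), 15.2 kcal/mol at M06-2X/6-31G(d) and 16.8 kcal/mol at ωB97M-V/def2-TZVP. Each of the other levels can also be set beside the level of the geometry. With the same functional and another basis set, set against B3LYP-D3(BJ)/def2-SVP, B3LYP-D3(BJ)/6-31G(d)//B3LYP-D3(BJ)/def2-SVP lowers the barrier, counted from the separated molecules, by 1.7 kcal/mol, both in electronic energy in the gas phase. With the second functional, set against B3LYP-D3(BJ)/def2-SVP, M06-2X/6-31G(d)//B3LYP-D3(BJ)/def2-SVP raises the barrier, counted from the separated molecules, by 1.2 kcal/mol, both in electronic energy in the gas phase. For that functional on its other basis set, set against B3LYP-D3(BJ)/def2-SVP, M06-2X/6-311+G(d,p)//B3LYP-D3(BJ)/def2-SVP raises the barrier, counted from the separated molecules, by 2.5 kcal/mol, both in electronic energy in the gas phase.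

The medium is the last setting to vary, with two continuum models for each of two solvents. In the one solvent, going from the gas phase to a conductor-like polarizable continuum model of acetonitrile at B3LYP-D3(BJ)/def2-SVP, in electronic energy, moves the barrier, counted from the separated molecules, by 0.9 kcal/mol, which counts as about the same, and going from the gas phase to the SMD (solvation model based on density) continuum model of acetonitrile at B3LYP-D3(BJ)/def2-SVP, in electronic energy, moves the barrier, counted from the separated molecules, by 0.1 kcal/mol, which counts as about the same. In the other, going from the gas phase to a conductor-like polarizable continuum model of toluene at B3LYP-D3(BJ)/def2-SVP, in electronic energy, moves the barrier, counted from the separated molecules, by 0.5 kcal/mol, which counts as about the same, and going from the gas phase to the SMD (solvation model based on density) continuum model of toluene at B3LYP-D3(BJ)/def2-SVP, in electronic energy, moves the barrier, counted from the separated molecules, by 0.1 kcal/mol, which counts as about the same.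

Where does the step lead? The step ends with a reaction energy of -54.0 kcal/mol in electronic energy between the minima at the two ends of the path at ωB97M-V/def2-TZVP//B3LYP-D3(BJ)/def2-SVP in the gas phase. It also shows a reaction energy of -51.4 kcal/mol in electronic energy between the minima at the two ends of the path at B3LYP-D3(BJ)/def2-SVP in the gas phase.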